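Notes to self on this step. Two bonds have to form and one has to break in `CC(C)(C(F)(F)F)[C:2]#[CH:8].C[B:9](C)[Cl:5]>>CC(C)(C(F)(F)F)/[C:2](=[CH:8]/[Cl:5])[B:9](C)C`: C2-B9 and C8-Cl5 are the new bonds, and B9-Cl5 is lost. C2 carries the quaternary carbon with its two methyl groups and its trifluoromethyl group, C8 is the alkyne end that carries the hydrogen, and B9 keeps its two methyl groups on both sides of the arrow. So boron ends up on the inner alkyne carbon and chlorine on the terminal one. C2-C8 is drawn triple on the left and double on the right. The step drawn here, read from left to right, is a haloboration of an alkyne, boron and the halogen adding to one side over four centres.

The saddle point and the minima on both sides were optimised at B3LYP-D3(BJ)/def2-SVP, and each other level here is a single point on those structures. Three things to pin down. How high is the saddle point above the separated molecules? How far does that number differ from level to level? And what does the reaction energy read at each of these levels?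

Here the level is B3LYP-D3(BJ)/def2-SVP in the gas phase, energies are told in electronic energy and a barrier is measured from the separated molecules, save where something else is named. Starting from the optimisation level, the step has a barrier that comes to 16.9 kcal/mol above the separated molecules, in electronic energy at B3LYP-D3(BJ)/def2-SVP in the gas phase. The first single point returns a barrier that comes to 16.9 kcal/mol above the separated molecules, in electronic energy at PBE0-D3(BJ)/def2-TZVP//B3LYP-D3(BJ)/def2-SVP in the gas phase. The second single point returns a barrier that comes to 21.1 kcal/mol above the separated molecules, in electronic energy at ωB97X-D/def2-TZVP//B3LYP-D3(BJ)/def2-SVP in the gas phase.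

Now the reaction energies, in the same order. The optimisation level comes first, with a reaction energy of -14.8 kcal/mol between the separate, relaxed molecules of the two sides, in electronic energy at B3LYP-D3(BJ)/def2-SVP in the gas phase. The first single point brings a reaction energy of -14.3 kcal/mol between the separate, relaxed molecules of the two sides, in electronic energy at PBE0-D3(BJ)/def2-TZVP//B3LYP-D3(BJ)/def2-SVP in the gas phase. The second single point brings a reaction energy of -11.7 kcal/mol between the separate, relaxed molecules of the two sides, in electronic energy at ωB97X-D/def2-TZVP//B3LYP-D3(BJ)/def2-SVP in the gas phase.

Last, the shifts in the barrier, again taking the two single points in turn. For the first of them, set against B3LYP-D3(BJ)/def2-SVP, PBE0-D3(BJ)/def2-TZVP//B3LYP-D3(BJ)/def2-SVP moves the barrier, counted from the separated molecules, by 0.0 kcal/mol: the two values count as about the same; both barriers are in electronic energy in the gas phase. For the second, set against B3LYP-D3(BJ)/def2-SVP, ωB97X-D/def2-TZVP//B3LYP-D3(BJ)/def2-SVP raises the barrier, counted from the separated molecules, by 4.2 kcal/mol; both barriers are in electronic energy in the gas phase.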